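`[Au+:1]<-1(<-[P:3](c2ccccc2)(C)C)<-[C:4](#[C:2]1c1c(ccc(C(=O)N/N=C/c2ccc3c([n+](on3)[O-])c2)c1)[NH2:5])C`

A: Begin with what is the same on both sides: the benzene ring with its acyl hydrazone chain, the fused five-membered ring at the far end of that chain, with its ring oxygen and its nitrogen oxide, and P3 on Au1.

B: Then show me the whole step. `[Au+:1]<-1(<-[P:3](c2ccccc2)(C)C)<-[C:4](#[C:2]1c1c(ccc(C(=O)N/N=C/c2ccc3c([n+](on3)[O-])c2)c1)[NH2:5])C>>[Au:1](<-[P:3](c1ccccc1)(C)C)[C:2]1c2c([NH2+:5][C:4]=1C)ccc(C(=O)N/N=C/c1cc3[n+](onc3cc1)[O-])c2`

A: The step is the attack of an ortho heteroatom on an aryl alkyne bound to gold.

B: What sits on the metal?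

A: The ligands of Au1 at the start include dimethylphenylphosphine. Au1 also holds the alkyne carbons C2 and C4 side-on. C4 carries a methyl group, C2 carries the benzene ring, and the amino nitrogen N5 sits on the ring carbon next door.

B: The structures and energies were obtained with OrbMol v2, which is a neural network potential.

A: Which atoms change partners?

B: In the drawing C4-N5 forms while Au1-C4 breaks. The new five-membered ring holds N5, C4, C2 and the benzene carbons between them, and N5 keeps its hydrogens and carries the positive sign at the finish. The system bears one positive charge overall, with no counterion.

A: The drawing gives no distances. How far has N5 come at the top?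

B: At the top C4-N5 is 2.31 Å, at the finish 1.52 Å.

A: And does gold leave C4 early or late?

B: Au1-C4 is 2.30 Å at the outset, 2.81 Å at the top and 3.09 Å at the finish. Au1-C2 stands at 2.11 Å at the top, against 2.29 Å at the outset and 2.07 Å at the finish.

A: What becomes of the triple bond, drawn double at the finish?

B: At the top C2-C4 is 1.26 Å; it is 1.23 Å at the outset and 1.33 Å at the finish.

A: Does gold swing with it, and does the chain through phosphorus hold straight?

B: The angle Au1-C2-C4 reads 111° at the top, against 75° at the outset and 129° at the finish. At the top the angle P3-Au1-C2 is 172°, at the finish 177°.

A: Now the energies. OrbMol v2 approximates ωB97M-V/def2-TZVPD, and a small network taught at this level on like steps corrected its electronic energies.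

B: Zero-point energy is left out of the electronic energies.

A: Energies are gas-phase electronic energy, measured from the starting form, save where noted.

B: This step has a 14.1 kcal/mol barrier in electronic energy.

A: The path started from one starting conformer.

B: Counted from the start, the final form is 4.9 kcal/mol lower in electronic energy. Note down a barrier that comes to 19.0 kcal/mol in electronic energy for the way back beside it.

A: And the free energies?

B: The thermal terms come from the uncorrected potential.

A: The sum gives 15.0 kcal/mol as the free energy of activation at 298 K and one atmosphere (low modes after Grimme), and the free energy of the step at 298 K comes to -0.6 kcal/mol.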